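`COC[N:6]=[N+:2]=[N-:1].C1COC([C:3]#[CH:5])O1`

Ring of five atoms at the saddle point, N6, N2, N1, C3 and C5, for the reaction `COC[N:6]=[N+:2]=[N-:1].C1COC([C:3]#[CH:5])O1>>COC[n:6]1[n:2][n:1][c:3](C2OCCO2)[cH:5]1`.

As drawn, from left to right, this step is a 1,3-dipolar cycloaddition of an azide to an alkyne.

Reading the partners off the drawing. In the azide `COC[N:6]=[N+:2]=[N-:1]` the chain runs N6, N2, N1, with the methoxymethyl group on N6, the formal positive charge on N2 and the formal negative charge on N1. N1 is the end atom, bonded only to N2. In the alkyne `[CH:5]#[C:3]C1OCCO1`, C3 and C5 share the triple bond. C3 carries a ring holding two oxygens, and C5 is the end carbon with its hydrogen. Two bonds form: N6-C5 and N1-C3. The product `COC[n:6]1[cH:5][c:3](C2OCCO2)[n:1][n:2]1` has a five-membered ring of three nitrogens and two carbons. The methoxymethyl group stays on N6, the ring with the two oxygens stays on C3, and the hydrogen stays on C5.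

Note for later: the saddle point and the minima on both sides were optimised at B3LYP-D3(BJ)/def2-SVP in the gas phase. The other two levels here are single points on those structures.

Open questions. How high is the barrier to closing N6-C5 and N1-C3? What does each level give for that barrier, and what for the reaction energy? By how much do the barriers differ from the one at the level of the optimisation?

Here the level is B3LYP-D3(BJ)/def2-SVP in the gas phase, energies are told in electronic energy and a barrier is measured from the complex of the two partners, save where something else is named.

The saddle point as optimised comes with a barrier of 18.6 kcal/mol at B3LYP-D3(BJ)/def2-SVP in the gas phase, in electronic energy, above the complex of the two partners. The first single point gives a barrier of 21.1 kcal/mol at M06-2X/6-31G(d)//B3LYP-D3(BJ)/def2-SVP in the gas phase, in electronic energy, above the complex of the two partners. The second single point brings a barrier of 24.0 kcal/mol at M06-2X/def2-TZVP//B3LYP-D3(BJ)/def2-SVP in the gas phase, in electronic energy, above the complex of the two partners.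

Now the reaction energies, levels in the same order. The optimised minima come with a reaction energy of -69.5 kcal/mol at B3LYP-D3(BJ)/def2-SVP in the gas phase, in electronic energy, between the minima at the two ends of the path. The first single point gives a reaction energy of -74.8 kcal/mol at M06-2X/6-31G(d)//B3LYP-D3(BJ)/def2-SVP in the gas phase, in electronic energy, between the minima at the two ends of the path. The second single point brings a reaction energy of -68.3 kcal/mol at M06-2X/def2-TZVP//B3LYP-D3(BJ)/def2-SVP in the gas phase, in electronic energy, between the minima at the two ends of the path.

Back to the barrier, each single point now set against the level of the optimisation.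

Going from B3LYP-D3(BJ)/def2-SVP to M06-2X/6-31G(d)//B3LYP-D3(BJ)/def2-SVP, in electronic energy in the gas phase, raises the barrier, counted from the complex of the two partners, by 2.5 kcal/mol.

For the second single point, going from B3LYP-D3(BJ)/def2-SVP to M06-2X/def2-TZVP//B3LYP-D3(BJ)/def2-SVP, in electronic energy in the gas phase, raises the barrier, counted from the complex of the two partners, by 5.4 kcal/mol.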